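`[Ni:6]([CH2:4][CH2:1]c1cc(cnc1)OC(c1ncsc1)=O)(<-[P:2](C1CCCCC1)(C1CCCCC1)C1CCCCC1)[Br:3]`

To take your question from the top, the organic partner is a chain of C4 and C1, bound to Ni6 through C4. C1 carries a pyridine ring, and an oxygen on that ring links it to the carbonyl carbon of an ester whose acid side ends in a thiazole ring. The drawing links only C4 of this whole group to Ni6, and both rings ride along unchanged from start to end. Here is the step: `[Ni:6]([CH2:4][CH2:1]c1cc(cnc1)OC(c1ncsc1)=O)(<-[P:2](C1CCCCC1)(C1CCCCC1)C1CCCCC1)[Br:3]>>[NiH:6]<-1(<-[CH:1](c2cncc(OC(c3ncsc3)=O)c2)=[CH2:4]1)(<-[P:2](C1CCCCC1)(C1CCCCC1)C1CCCCC1)[Br:3]`.

What happens here is a beta-hydride elimination at nickel. Read it from the metal outward. In the starting complex Ni6 carries tricyclohexylphosphine and bromide. A neural network potential named OrbMol v2 supplied geometries and energies. Now follow the atoms that take part. As drawn, Ni6-H1 forms, and C1-H1 breaks; C1 joins Ni6 as part of the bound alkene.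

What does the drawing leave open? Does the metal already touch H1 at the start? At the start H1 and C1 are held by Ni6 in an agostic contact, which the drawing leaves out. Which atoms stand opposite each other on Ni6? On Ni6, C4 lies opposite P2 at the start and the former H1 opposite Br3 at the end, and no rearranged form was examined. Which spin state does the complex carry? The complex was taken as a singlet throughout.

Now the shape at the three points. How far does H1 travel toward the metal? Ni6-H1 is 1.61 Å before the step, 1.44 Å at the saddle point and 1.44 Å after the step. What holds H1 and C1 together at the outset? Before the step C1-H1 is 1.22 Å, and Ni6-C1 is 2.11 Å before the step. What does the chain do meanwhile? Before the step Ni6-C4 is 1.88 Å, at the transition state 2.01 Å. Before the step C4-C1 is 1.48 Å, at the transition state 1.39 Å, after the step 1.36 Å. And what of the phosphine and the bromide? At the saddle point Ni6-P2 measures 2.21 Å; it is 2.28 Å before the step and 2.16 Å after the step. At the transition state Ni6-Br3 comes to 2.36 Å; it is 2.30 Å before the step and 2.38 Å after the step. The angle C4-Ni6-Br3 runs from 94° through 92° at the saddle to 87°. The saddle-point length of C1-H1 is left out, as the method fixes it less well.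

OrbMol v2 imitates ωB97M-V/def2-TZVPD; a small network trained at that level on similar steps corrected the electronic energies. Now we can turn to the climb itself. Numbers mean gas-phase electronic energy, measured from the first minimum. The step has to cross a barrier that comes to 2.6 kcal/mol. The barrier is that of one initial conformer. Where does the climb end? The second minimum sits 1.1 kcal/mol above the first. How firmly can you lean on these figures? One barrier of the step, forward or back, is near the error of the method. The electronic energies hold no zero-point energy, while a hydrogen moves in this step. The other steps of the cycle were left out.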